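Start with what the drawing can settle. The reactant, `N#Cc1cccc([C:8]2=[CH:2][CH2:6][C:5](=O)[O:4][CH2:1]2)c1`, is drawn with a six-membered ring holding one oxygen atom. C8 carries an aryl ring with a cyano group in the meta position, and C8 is doubly bonded to C2. C1 is a methylene group between C8 and the ring oxygen O4. C6 is a methylene group between C2 and the carbonyl carbon C5, and C5 is bonded to O4, so the ring contains an ester group. The products are `C=CC(=C)c1cccc(C#N)c1` and `O=C=O`.

Comparing the two sides tells us which bonds must change. C6-C5 and C1-O4 break. C6-C2 and C8-C1 each rise to a double bond, C2-C8 drops to a single bond, and O4-C5 rises to a double bond. That much is bookkeeping. The drawing leaves open how high the barrier is, where the top lies, how many stages the path has, and in what sequence the two breaking bonds go.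

From the structures alone, one would expect the reverse of a six-electron cycloaddition. The forecaster reasoned that such a fragmentation should pass through a single concerted transition state. The two breaking bonds were expected to differ. The forecaster reasoned that stretching C1-O4 would build positive allylic character at C1 and leave negative character on the departing oxygen. It argued that the carbonyl would accept that negative character and, mistakenly, that the aryl ring and the carbons C8 and C2 would spread the positive character; of these only C2 can share it by conjugation, since C8, which carries the aryl ring, is the middle carbon of the allyl unit. The forecaster judged that C6-C5 would get little such help. It concluded that C1-O4 should run ahead of C6-C5. The transition state was expected to sit near the middle of the path. The forecaster reasoned that losing carbon dioxide from this ring would need strong heating. It guessed a figure for the barrier on those grounds.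

To test any of this, the terms must be fixed. For the energies, the level is B3LYP-D3(BJ)/def2-SVP in the gas phase and the energies are given in electronic energy, unless something else is named; a barrier is counted from the minimum at the reactant end of the path. For the bonds, charges are IAO charges and bond orders are Wiberg bond orders in the IAO basis.

Where do C1-O4 and C6-C5 stand at the near end of the path? At 1% of the stretch of the path in which the bonds change the electronic energy at B3LYP-D3(BJ)/def2-SVP in the gas phase is 10.8 kcal/mol above the minimum at the reactant end of the path, with C6-C5 at 1.53 Å (bond order 0.93), C1-O4 at 1.59 Å (0.86).

The next thing to establish is the place of the saddle point. The transition state lies at 52% of the stretch of the path in which the bonds change. The blind forecast that the transition state would be central holds: judged by how far the bond changes have come, the transition state is central.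

How high is that saddle point? The calculation gives a 41.2 kcal/mol barrier in electronic energy above the minimum at the reactant end of the path at B3LYP-D3(BJ)/def2-SVP in the gas phase. Beside it stands a 46.3 kcal/mol barrier in electronic energy above the minimum at the reactant end of the path at ωB97M-V/def2-TZVP//B3LYP-D3(BJ)/def2-SVP in the gas phase. The blind forecast of 35.0 kcal/mol for the barrier in electronic energy above the minimum at the reactant end of the path at B3LYP-D3(BJ)/def2-SVP in the gas phase lies 6.2 kcal/mol under the calculated value.

Beyond the top, the same two breaking bonds need a second look, now on the way toward the products. At 77% of the stretch of the path in which the bonds change the electronic energy at B3LYP-D3(BJ)/def2-SVP in the gas phase is 30.9 kcal/mol above the minimum at the reactant end of the path, with C6-C5 at 2.12 Å (bond order 0.22), C1-O4 at 2.30 Å (0.08).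

Two points cannot establish a sequence, so each bond needs its own midpoint. C1-O4 is half changed at 41% of the stretch of the path in which the bonds change, and C6-C5 is half changed at 57% of that stretch. At the transition state, C1-O4 is further along than C6-C5. As for the sequence, the blind forecast that C1-O4 would change before C6-C5 along the path holds: along the path C6-C5 lags behind C1-O4.

One question remains: how many stages does the path have? The forecast that the path would run in one stage holds: along the path the bonds change in one stage.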